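Two new bonds have to form when `Cl[C:2]#[N+:3][O-:5]` adds across the double bond of `CC/[CH:4]=[CH:9]\C`: one from C2 and one from O5, each to a carbon of C4-C9. In the same step C4-C9 drops to a single bond. C2-N3 is drawn as a triple bond in the reactant and as a double bond in the product ring. No bond breaks outright, and C2 keeps its chlorine throughout. N3 stays between C2 and O5, linked to both.

These requirements leave one thing open, and it lies at the two ends of the double bond. C4 carries an ethyl group and C9 a methyl group. C2 can bond to either of them, and O5 then takes the other. That is the whole fork: one set of bond types, two pairings.

On path 1, C2-C9 and O5-C4 are the new bonds: `Cl[C:2]#[N+:3][O-:5].CC/[CH:4]=[CH:9]\C>>CC[C@@H:4]1[O:5][N:3]=[C:2](Cl)[C@@H:9]1C`. Read around the ring of `CC[C@@H:4]1[O:5][N:3]=[C:2](Cl)[C@@H:9]1C` and the sequence is O5, N3, C2, C9, C4, five atoms, with the ethyl-bearing carbon attached to oxygen and the methyl-bearing carbon attached to C2. On path 2, C2-C4 and O5-C9 are the new bonds: `Cl[C:2]#[N+:3][O-:5].CC/[CH:4]=[CH:9]\C>>CC[C@@H:4]1[C:2](Cl)=[N:3][O:5][C@@H:9]1C`. The ring of `CC[C@@H:4]1[C:2](Cl)=[N:3][O:5][C@@H:9]1C` runs O5, N3, C2, C4, C9, again five atoms, now with the methyl-bearing carbon attached to oxygen and the ethyl-bearing carbon attached to C2.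

Several things are open at this fork. What lengths do the new bonds have at each transition state? How high does each barrier stand, counted from the same two molecules? Do the two paths differ in the charges on the reacting atoms, and if so, on which atoms? And how do the two ring products compare in energy?

A convention is needed for what comes next: the bond orders are of Wiberg's kind, in the IAO basis and the charges are IAO charges, at B3LYP-D3(BJ)/def2-SVP. Take the transition states in turn. In each, the reacting atoms form a ring of five atoms: C2, N3 and O5 from one molecule, C4 and C9 from the other. The optimised structure that pairs C2 with C9 has 2.31 Å for C2-C9 and 2.51 Å for O5-C4 at the transition state of path 1. The structure that pairs C2 with C4 has 2.32 Å for C2-C4 and 2.47 Å for O5-C9 at the transition state of path 2. How far toward the products do these two structures stand? In the calculation, the transition state is early in both paths.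

With the geometries in hand, the energies come in. Energies are given in electronic energy at ωB97M-V/def2-TZVP//B3LYP-D3(BJ)/def2-SVP in the gas phase, unless something else is named, and a barrier is counted from the separated molecules. Both paths start from the same two molecules, and the barrier in electronic energy above the separated molecules at ωB97M-V/def2-TZVP//B3LYP-D3(BJ)/def2-SVP in the gas phase on path 2, 9.1 kcal/mol, and that on path 1, 8.8 kcal/mol, are about the same. Stated as a gap, the barrier in electronic energy above the separated molecules at ωB97M-V/def2-TZVP//B3LYP-D3(BJ)/def2-SVP in the gas phase of path 1 and that of path 2 lie 0.3 kcal/mol apart, which counts as about the same. For the verdict, path 1 and path 2 lie too close to name a winner.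

What distinguishes the two transition states? At the two atoms of `[O-:5][N+:3]#[C:2]Cl` that take new bonds, the two paths are about the same in the charge on C2 and the charge on O5, all at the transition state. The remaining reacting atoms are the carbons of the former double bond, where each path has its own pair of charges. The saddle point joining C2 to C9 has C9 with a charge of -0.14 e at the transition state of path 1 and C4 with a charge of -0.10 e. The saddle point joining C2 to C4 has C4 with a charge of -0.15 e at the transition state of path 2 and C9 with a charge of -0.10 e.

Next come the two ring products. The reaction energy in electronic energy between the separate, relaxed molecules of the two sides at ωB97M-V/def2-TZVP//B3LYP-D3(BJ)/def2-SVP in the gas phase on path 2, -63.0 kcal/mol, and that on path 1, -62.9 kcal/mol, are about the same. A reader may set beside the barriers given earlier the pair from the method used for the geometries: the barrier in electronic energy above the separated molecules at B3LYP-D3(BJ)/def2-SVP in the gas phase on path 2, 3.9 kcal/mol, and that on path 1, 3.7 kcal/mol, are about the same.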